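Shown `[CH3:8][OH:5].C[C:1](C(F)F)=[O:3]>>[CH2:8]=[O:5].C[C@H:1](C(F)F)[OH:3]`, the forecaster pictured two hydrogens moving in a single cyclic arrangement. As drawn, from left to right, this step is an uncatalysed transfer of two hydrogens from an alcohol to a carbonyl group. Partner A is `[CH3:8][OH:5]`, which bears O5, H5, H8 and C8, and partner B is `C[C:1](=[O:3])C(F)F`, which bears C1 and O3. Reading the drawing, H8 moves from C8 to C1 and H5 moves from O5 to O3. In the products, C8-O5 rises to a double bond and C1-O3 drops to a single bond.

The forecaster reasoned that the transfer should be difficult with no metal or acid present. It reasoned that the difluoromethyl group next to C1 should ease the arrival of H8. The forecaster judged that a single-carbon alcohol would be the poorest kind of hydride donor. The forecaster argued that oxidising this alcohol should cost more than reducing the ketone would return, and that the step should be uphill. The forecaster concluded that the poor donor should weigh on the barrier more than the ketone would relieve it. An uphill step should place the transition state toward the products. The forecaster expected a late transition state, with H8-C1 fairly well formed and O5-H5 already stretched.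

The energies come next. Energies are given in electronic energy at PBE0-D3(BJ)/def2-TZVP//B3LYP-D3(BJ)/def2-SVP in the gas phase and a barrier is counted from the complex of the two partners, unless something else is named. The balance of the whole step comes to a reaction energy of 6.1 kcal/mol at PBE0-D3(BJ)/def2-TZVP//B3LYP-D3(BJ)/def2-SVP in the gas phase, in electronic energy, between the minima at the two ends of the path. As for the climb, a first figure is a 21.1 kcal/mol barrier at B3LYP-D3(BJ)/def2-SVP in the gas phase, in electronic energy, above the separated molecules. That figure can be taken apart into what each partner pays and what the pair recovers: the 48.0 kcal/mol of electronic energy to distort partner A, the 16.4 kcal/mol of electronic energy to distort partner B and the electronic interaction energy of -43.3 kcal/mol between them add up to the barrier of 21.1 kcal/mol in electronic energy above the separated molecules at B3LYP-D3(BJ)/def2-SVP in the gas phase. The barrier on the home convention of this discussion is a 29.9 kcal/mol barrier at PBE0-D3(BJ)/def2-TZVP//B3LYP-D3(BJ)/def2-SVP in the gas phase, in electronic energy, above the complex of the two partners. The blind forecast of 40.0 kcal/mol for the barrier in electronic energy above the complex of the two partners at PBE0-D3(BJ)/def2-TZVP//B3LYP-D3(BJ)/def2-SVP in the gas phase lies 10.1 kcal/mol over the calculated value.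

The saddle point itself is the next question, and it has a single imaginary frequency of 1459i cm-1. Within that motion, O5-H5 makes up 31% of the stretching of the four forming and breaking bonds in the imaginary mode, and H5-O3 makes up 30% of the stretching of the four forming and breaking bonds in the imaginary mode. For the two carbon partners of H8, the mode divides as follows: H8-C1 makes up 20% of the stretching of the four forming and breaking bonds in the imaginary mode, and H8-C8 makes up 18% of the stretching of the four forming and breaking bonds in the imaginary mode.

The geometry can now be followed hydrogen by hydrogen. H8 starts on C8, and the calculation has H8-C8 at 1.11 Å at the reactant end of the path, then H8-C8 at 1.34 Å at the transition state. The bond that H8 forms to C1 shows H8-C1 at 1.34 Å, and then H8-C1 at 1.11 Å at the product end of the path. The blind forecast of 1.38 Å for H8-C1 at the transition state is 0.04 Å longer than the calculated value and counts as a hit. Turning to H5, the optimised structure has H5-O3 at 1.18 Å, and then H5-O3 at 0.97 Å at the product end of the path. The bond that H5 leaves shows O5-H5 at 0.97 Å at the reactant end of the path, then O5-H5 at 1.20 Å at the transition state. The forecast of 1.20 Å for O5-H5 is exactly the calculated value and counts as a hit.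

Electrons are the remaining matter. Charges are IAO charges and bond orders are Wiberg bond orders in the IAO basis, at B3LYP-D3(BJ)/def2-SVP. Between the two molecules, partner A has given up 0.22 e of charge at the transition state, and partner B has taken up 0.22 e of charge at the transition state. C1 carries a charge of 0.37 e on C1 at the reactant end of the path and a charge of 0.24 e on C1 at the transition state. O3 carries a charge of -0.37 e on O3 at the reactant end of the path and a charge of -0.47 e on O3 at the transition state.

How far the bonding has come is the last question. The bond order of H8-C1 at the transition state, 0.45, and that of H5-O3, 0.45, are about the same. The bond order of H8-C8 at the transition state, 0.47, and that of O5-H5, 0.43, are about the same. The heavy-atom frame shows a C8-O5 bond order of 1.35 at the transition state and a C1-O3 bond order of 1.29. The four forming and breaking bonds have made 50% of their change in bond order on average. At the transition state, H8-C1, H5-O3, H8-C8 and O5-H5 are about equally far along. The blind forecast that the transition state would be late does not hold: the transition state is central. With the geometries unchanged, a better level, ωB97M-V/def2-TZVP, gives this step a barrier of 37.0 kcal/mol above the complex of the two partners.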